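The forecaster thought first of the boron atom on seeing `C/[CH:3]=[CH:1]/[CH2:4][B:6](F)F>>C[C@H:3]([CH:1]=[CH2:4])[B:6](F)F`. On the left, the difluoroboryl group hangs on the methylene end C4, the double bond joins C1 and C3, and C3 carries the methyl group. On the right, the boron sits on C3, the carbon that bears the methyl group, and the double bond has moved to the far end of the chain. As drawn, B6-C4 breaks and B6-C3 forms, C1-C3 drops to a single bond, and C4-C1 rises to a double bond. The step drawn here, read from left to right, is a 1,3-borotropic shift of an allylboron compound.

The forecaster assumed that no outside reagent would take part. It pictured the empty p orbital on boron reaching into the pi system of the three-carbon unit. The boron should then slide across that unit in a single compact move. Along the way it would be bonded partly to C3 and C4 at once, with C1 as the middle carbon of the bridge.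

The forecaster next turned to the two fluorines on boron. It reasoned that their lone pairs would feed density into the empty orbital. That should make the boron a weaker acceptor than an alkyl-substituted boron, and the bridging contact should be weaker too. The barrier was expected to rise on that account. It should lie above the near-free shifts of strongly acidic boranes and below the cost of ordinary sigma-bond cleavage.

For the geometry, the forecaster argued that both partial bonds had to be present at once on a rigid bridge. The two boron-carbon distances should therefore be similar, and both should be clearly stretched beyond a normal single bond. The forecaster judged that the methyl group on C3 would make the product somewhat less stable. That should shift the transition state slightly toward the product side. The breaking bond B6-C4 should be marginally longer than the forming bond B6-C3. The forecaster concluded that the transition state would be central.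

Now to the calculation. The saddle point on the path has a single imaginary frequency of 504i cm-1, and the path runs in one stage. The motion in that mode is shared between the two bonds to boron. Of the stretching of the two forming and breaking bonds in the imaginary mode, B6-C3 makes up 45%.

Next comes the energy of the step: unless something else is named, an energy here is an electronic energy at ωB97M-V/def2-TZVP on geometries from B3LYP-D3(BJ)/def2-SVP in the gas phase, and a barrier is counted from the minimum at the reactant end of the path. Between the two ends, the calculation gives a reaction energy of 3.4 kcal/mol in electronic energy between the minima at the two ends of the path at ωB97M-V/def2-TZVP//B3LYP-D3(BJ)/def2-SVP in the gas phase. For the climb itself, it gives a 31.7 kcal/mol barrier in electronic energy above the minimum at the reactant end of the path at ωB97M-V/def2-TZVP//B3LYP-D3(BJ)/def2-SVP in the gas phase. The blind forecast of 19.0 kcal/mol for the barrier in electronic energy above the minimum at the reactant end of the path at ωB97M-V/def2-TZVP//B3LYP-D3(BJ)/def2-SVP in the gas phase lies 12.7 kcal/mol under the calculated value.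

The geometry comes next, one carbon at a time. For the carbon that receives the boron, the optimised structures have B6-C3 measuring 1.57 Å at the product end of the path and B6-C3 measuring 1.80 Å at the transition state. The forecast of 2.05 Å for B6-C3 is 0.25 Å longer than the calculated value. For the carbon that gives it up, the path starts from B6-C4 measuring 1.57 Å at the reactant end of the path and reaches B6-C4 measuring 1.85 Å at the transition state. The forecast of 2.10 Å for B6-C4 is 0.25 Å longer than the calculated value.

What about the electrons along the way? Here the bond orders are of Wiberg's kind, in the IAO basis and the charges are IAO charges, at B3LYP-D3(BJ)/def2-SVP. The boron atom starts with a charge of 0.74 e on B6 at the reactant end of the path and then carries a charge of 0.66 e on B6 at the transition state. The carbon giving up the boron shows a charge of -0.44 e on C4 at the reactant end of the path and a charge of -0.36 e on C4 at the transition state. The receiving carbon shows a charge of -0.13 e on C3 at the reactant end of the path and a charge of -0.21 e on C3 at the transition state.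

The saddle point has a bond order of 0.55 for B6-C3 and a bond order of 0.52 for B6-C4. Along the carbon chain, the calculation has a bond order of 1.30 for C4-C1 and a bond order of 1.25 for C1-C3. How far have the bonds to boron come? B6-C3 has made 57% of its change in bond order, and B6-C4 has made 48% of its change in bond order. The two forming and breaking bonds have made 53% of their change in bond order on average, and the calculation adds a synchronicity of 0.91 at the transition state. The blind forecast that the transition state would be central holds: the saddle point is central.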